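Let me start with the two partners as drawn. The dipole is `C[C:2]#[N+:9][O-:4]`. C2 carries a methyl group and is bonded to N9, and N9 is bonded to O4, the other end. The second partner is `CC(=O)[C:10]1=[CH:7]C(=O)C=CC1=O`, a six-membered ring with two ring carbonyls and two carbon-carbon double bonds. In this labelling C10 carries the acetyl group and stands next to a ring carbonyl. Its double-bond partner C7 carries one hydrogen and stands next to the other ring carbonyl. The second double bond shows up in `CC(=O)C1=CC(=O)[CH:6]=[CH:1]C1=O`. There C6 and C1 each carry one hydrogen, and the acetyl group sits on neither of them.

Two double bonds, two ways to lay the dipole on each: four paths. Each one closes a five-membered ring through one new bond from C2 and one from O4. On path 2, C2-C7 forms and O4-C10 forms, giving `CC(=O)[C@@:10]12[O:4][N:9]=[C:2](C)[C@@H:7]1C(=O)C=CC2=O`. On path 4, C2-C1 forms and O4-C6 forms, giving `CC(=O)C1=CC(=O)[C@@H:6]2[O:4][N:9]=[C:2](C)[C@@H:1]2C1=O`. On path 3, C2-C6 forms and O4-C1 forms, giving `CC(=O)C1=CC(=O)[C@@H:6]2[C:2](C)=[N:9][O:4][C@@H:1]2C1=O`. On path 1, C2-C10 forms and O4-C7 forms, giving `CC(=O)[C@:10]12C(=O)C=CC(=O)[C@H:7]1[O:4][N:9]=[C:2]2C`. On paths 2 and 1, C10 ends up bearing no hydrogen.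

What should the structures alone suggest? The forecaster judged that paths 1 and 2 would carry a large penalty for making C10 a quaternary centre. The forecaster thought that this penalty would be worst on path 1 because C10 would meet C2 and its methyl group there. It reasoned that path 2 would be more comfortable because the small oxygen end would go to C10. The forecaster reasoned that paths 3 and 4 would suffer little at their two simple methine carbons. It argued that C6 would be the most electrophilic site on that bond and that O4 would prefer it. The forecaster expected that the barriers would rise from path 4 through path 3 and path 2 to path 1.

I fix the terms of the comparison. The level is ωB97M-V/def2-TZVP//B3LYP-D3(BJ)/def2-SVP in the gas phase and the energies are given in electronic energy, unless something else is named; a barrier is counted from the separated molecules. On the four barriers: the blind forecast that the barriers would rise in the order path 4, path 3, path 2 and path 1 does not hold: in rising order of the barrier in electronic energy above the separated molecules at ωB97M-V/def2-TZVP//B3LYP-D3(BJ)/def2-SVP in the gas phase: path 2, 3.3 kcal/mol; path 1, 5.6 kcal/mol; path 3, 6.7 kcal/mol; path 4, 7.8 kcal/mol.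

Now I go inside the transition states. At each one the reacting atoms form a ring of five atoms. By bond order is meant the Wiberg bond order in the IAO basis, at B3LYP-D3(BJ)/def2-SVP.

I begin with path 2. C2-C7 stands at 37% of its change in bond order at the transition state of path 2, and O4-C10 stands at 21% of its change in bond order. The two forming bonds have made 29% of their change in bond order on average.

Next I cross to the other double bond with path 4. C2-C1 stands at 34% of its change in bond order at the transition state of path 4, and O4-C6 stands at 28% of its change in bond order. The two forming bonds have made 31% of their change in bond order on average.

Path 3 puts the dipole on that bond the other way round. C2-C6 stands at 34% of its change in bond order at the transition state of path 3, and O4-C1 stands at 27% of its change in bond order. The two forming bonds have made 31% of their change in bond order on average.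

Path 1 remains. C2-C10 stands at 30% of its change in bond order at the transition state of path 1, and O4-C7 stands at 34% of its change in bond order. The two forming bonds have made 32% of their change in bond order on average.

Where do these saddle points stand overall? The transition state is early in all four paths.

I compare the two orientations on the acetyl-bearing double bond. Path 2 is favoured over path 1, of the paths computed. The barrier in electronic energy above the separated molecules at ωB97M-V/def2-TZVP//B3LYP-D3(BJ)/def2-SVP in the gas phase of path 1 lies 2.3 kcal/mol above that of path 2. Then I set the other double bond beside path 2. The barrier in electronic energy above the separated molecules at ωB97M-V/def2-TZVP//B3LYP-D3(BJ)/def2-SVP in the gas phase of path 3 lies 3.4 kcal/mol above that of path 2. The barrier in electronic energy above the separated molecules at ωB97M-V/def2-TZVP//B3LYP-D3(BJ)/def2-SVP in the gas phase of path 4 lies 4.5 kcal/mol above that of path 2.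

What sets the transition states apart? I ask how evenly each pair of new bonds moves. In rising order of the synchronicity at the transition state: path 2, 0.73; path 3, 0.89, and path 4, 0.89, and path 1, 0.94, about the same. I check the two paths on the acetyl-bearing bond one at a time. At the transition state of path 2, O4-C10 is less advanced than C2-C7. At the transition state of path 1, O4-C7 and C2-C10 are about equally far along.

One more look at the barriers, now with the method of the geometries. Path 2 has a barrier of -1.9 kcal/mol in electronic energy above the separated molecules at B3LYP-D3(BJ)/def2-SVP in the gas phase on path 2. Path 1 has a barrier of 2.0 kcal/mol in electronic energy above the separated molecules at B3LYP-D3(BJ)/def2-SVP in the gas phase on path 1.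

Now the products against the starting molecules. In rising order of the reaction energy in electronic energy between the separate, relaxed molecules of the two sides at ωB97M-V/def2-TZVP//B3LYP-D3(BJ)/def2-SVP in the gas phase: path 2, -45.4 kcal/mol; path 3, -42.7 kcal/mol, and path 4, -41.8 kcal/mol, about the same; path 1, -40.2 kcal/mol. Does the reaction energy go along with the barrier here?

Among the four paths, in three of the five pairs that differ in both, the lower barrier in electronic energy above the separated molecules at ωB97M-V/def2-TZVP//B3LYP-D3(BJ)/def2-SVP in the gas phase goes with the lower reaction energy between the separate, relaxed molecules of the two sides, in the other two with the higher: the two do not go one way together; in one further pair the barrier differs though the reaction energy does not.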